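`C[C@@:8]1([CH:6]=O)[CH:7]=[CH:2][CH:5]=[C:4]1C1CC1`

Start with the groups. In the reactant, ring carbon C8 is the quaternary centre: it carries a methyl group and the formyl group, whose carbon is C6, and its ring neighbours are C7 and C4. C4 is a doubly bonded ring carbon and bears a cyclopropyl group. C7, C2 and C5 each carry one hydrogen. The ring has five carbons, C8, C7, C2, C5 and C4, with double bonds C7-C2 and C5-C4 joined through the single bond C2-C5. Written out with labels, the step is `C[C@@:8]1([CH:6]=O)[CH:7]=[CH:2][CH:5]=[C:4]1C1CC1>>C[C:8]1=[CH:7][CH:2]=[CH:5][C@:4]1(C1CC1)[CH:6]=O`. The step drawn here, read from left to right, is a [1,5]-sigmatropic shift of an acyl group around a cyclopentadiene ring.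

Now the account of the bonds, note to self. The atom that changes its partner is C6, and it stays attached to its hydrogen and its oxygen. C6-C8 breaks and C6-C4 forms. C8 and C4 are directly bonded ring neighbours, and the ring bond between them is drawn single on both sides. Around the rest of the ring, C8-C7 rises to a double bond and C5-C2 rises to a double bond, while C4-C5 drops to a single bond and C2-C7 drops to a single bond. The methyl group stays on C8 and the cyclopropyl group stays on C4; the cyclopropyl ring and the carbon-oxygen double bond are drawn unchanged. In the product `C[C:8]1=[CH:7][CH:2]=[CH:5][C@@:4]1([CH:6]=O)C1CC1`, C4 is the new quaternary ring centre, bearing the cyclopropyl group and the formyl group, and C8 is now a doubly bonded ring carbon bearing the methyl group. Both structures are neutral isomers.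

Counted from the reactant at its lowest located minimum: electronic energies, gas phase, geometries from B3LYP-D3(BJ)/def2-SVP throughout. Between M06-2X/def2-TZVP and ωB97M-V/def2-TZVP this step's barrier moves by +1.3 kcal/mol: from 13.6 kcal/mol to 14.9 kcal/mol. The 136 steps of its class computed alike show +1.6 kcal/mol in the median for that change, eight of ten between +1.2 kcal/mol and +1.9 kcal/mol: this step lies inside that span. The barrier at M06-2X/def2-TZVP with the class's median added came within 0.4 kcal/mol of the barrier at ωB97M-V/def2-TZVP in eight of ten or more of these steps: allow for as much on a next step of the class. This step's own sum, 15.2 kcal/mol, misses its barrier at ωB97M-V/def2-TZVP by 0.3 kcal/mol: within the allowance; taken as it is, the barrier at M06-2X/def2-TZVP misses that at ωB97M-V/def2-TZVP by 1.3 kcal/mol; this step is one of the 136 steps counted.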